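Two methyl groups, a hydrogen and a pyridine ring sit on the reacting atoms of `C[C:7](C)=[S+:8][O-:3].c1cc([C:5]#[CH:6])ccn1>>C[C:7]1(C)[S:8][O:3][C:5](c2ccncc2)=[CH:6]1`.

The step drawn here, read from left to right, is a 1,3-dipolar cycloaddition of a sulfine (a thiocarbonyl oxide) to an alkyne.

What are the two molecules on the left? The sulfine `C[C:7](C)=[S+:8][O-:3]` has C7 bearing the two methyl groups and doubly bonded to S8, which carries a positive formal charge. O3 is bonded to S8 and carries a negative formal charge. The alkyne `[CH:6]#[C:5]c1ccncc1` is terminal: C6 bears the hydrogen, and C5 bears the pyridine ring, joined through the ring carbon opposite the ring nitrogen.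

What stands on the right? The product `C[C:7]1(C)[CH:6]=[C:5](c2ccncc2)[O:3][S:8]1` is a single molecule with a five-membered ring. That ring runs from C7 through S8, O3, C5 and C6 back to C7. The formal charges on S8 and O3 are absent from this drawing.

Which bonds are new, and which are gone? Two bonds form: C7-C6 and O3-C5. No bond breaks as drawn. C7-S8 drops to a single bond. C6-C5 is triple on the left and double on the right, where it is the one double bond of the new ring.

Reaction energies are differences between the separate, relaxed molecules of the two sides; the two levels differ in how the energy is computed, not in the structures: the geometries are those of B3LYP-D3(BJ)/def2-SVP; all energies are electronic energies in the gas phase.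

The reaction energy of this step is -53.1 kcal/mol at B3LYP/def2-SVP, -60.3 kcal/mol at B3LYP-D3(BJ)/def2-SVP: the reaction energy shifts by -7.2 kcal/mol.

Within the class, over 679 counted steps, the median shift is -8.7 kcal/mol and eight of ten fall between -10.6 kcal/mol and -6.5 kcal/mol; this step, one of those counted, lies inside that span.

For a further step in this class, the estimate of the reaction energy at B3LYP-D3(BJ)/def2-SVP is the value at B3LYP/def2-SVP less 8.7 kcal/mol, usually to within 2.2 kcal/mol, as far as that span reaches from the median; that margin is on the change of level alone.

This step by the rule: -53.1 kcal/mol less 8.7 kcal/mol comes to -61.8 kcal/mol; the calculation at B3LYP-D3(BJ)/def2-SVP has -60.3 kcal/mol; the difference, 1.5 kcal/mol, is inside the margin.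

How often such an estimate holds was counted on some computed cases of the class; for further cases it may hold less often.

A basis as small as def2-SVP describes oxidised sulfur poorly. For steps of this kind the more reliable ωB97M-V/def2-TZVP puts the reaction energy about 12 kcal/mol higher than B3LYP-D3(BJ)/def2-SVP does, which would make it about -48 kcal/mol for this step.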